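`CN(C)C(=O)[CH:9]=[N+:6]=[N-:8].FC(F)[C:4]#[CH:2]`

I read the drawing. C9 carries a hydrogen and a dimethylamide group. C9 is double-bonded to N6, and N6 is joined to N8. N6 is drawn with a plus sign and N8 with a minus sign. That is the diazo compound. The alkyne is small. C4 carries a difluoromethyl group, C2 carries a hydrogen, and C4-C2 is drawn as a triple bond. I write the reaction out in full: `CN(C)C(=O)[CH:9]=[N+:6]=[N-:8].FC(F)[C:4]#[CH:2]>>CN(C)C(=O)[C@H:9]1[N:6]=[N:8][CH:2]=[C:4]1C(F)F`.

As drawn, from left to right, this step is a 1,3-dipolar cycloaddition of a diazo compound to an alkyne.

Now I commit to the bonds. Two bonds form. C9-C4 is a new bond. N8-C2 is a new bond. So C9 gets tied to the carbon with the difluoromethyl group, and N8 gets tied to the carbon with the hydrogen. C9-N6 drops to a single bond. C4-C2 is drawn as a double bond on the right. The product as drawn holds a five-membered ring with two nitrogens side by side. C9 is now a ring carbon with four single bonds, and it still holds its hydrogen and the dimethylamide group. N6 stands between C9 and N8, and it takes part in neither new bond. That fixes the atoms I must watch.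

Next I settle my terms. What follows is electronic energy at B3LYP-D3(BJ)/def2-SVP in the gas phase, with each barrier counted from the complex of the two partners, wherever nothing else is named. By bond order is meant the Wiberg bond order in the IAO basis, by charge the IAO charge.

I go to C9-C4 and N8-C2 and read them there: at 4% of the stretch of the path in which the bonds change, the electronic energy at B3LYP-D3(BJ)/def2-SVP in the gas phase is 11.6 kcal/mol above the complex of the two partners, with C9-C4 at 2.59 Å (bond order 0.07), N8-C2 at 2.53 Å (0.07).

Where does the transition state lie? The transition state lies at 33% of the stretch of the path in which the bonds change. I note its shape. The reacting atoms form a ring of five atoms. The carbonyl group on C9 is s-trans: its oxygen lies on the side of its bond to C9 away from the double bond C9-N6.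

How far have the two new bonds come at this transition state? At the transition state the two forming bonds stand, on average, at 28% of their change in bond order; under 40% counts as early and over 60% as late, so it is early; the per cent of the stretch measures something else, the place on the way.

How high is it? The climb comes out as a barrier of 18.9 kcal/mol in electronic energy above the complex of the two partners at B3LYP-D3(BJ)/def2-SVP in the gas phase. Beside it stands a barrier of 21.1 kcal/mol in electronic energy above the complex of the two partners at ωB97M-V/def2-TZVP//B3LYP-D3(BJ)/def2-SVP in the gas phase.

I return to C9-C4 and N8-C2 and read them once more: at 100% of the stretch of the path in which the bonds change, the electronic energy at B3LYP-D3(BJ)/def2-SVP in the gas phase is 34.0 kcal/mol below the complex of the two partners, with C9-C4 at 1.56 Å (bond order 0.97), N8-C2 at 1.52 Å (1.04). The point at 100% of that stretch is not the path's end: its energy stands 14.7 kcal/mol above the minimum at the product end of the path. The calculation gives a reaction energy of -48.7 kcal/mol in electronic energy between the minima at the two ends of the path at B3LYP-D3(BJ)/def2-SVP in the gas phase.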